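Start with what is drawn. In `N[CH2:9][C:4](N)(C[CH:2]=[O:5])[OH:3]` the carbon C4 carries four different things: an amino group, the hydroxyl oxygen O3 with its proton H3, the aminomethyl carbon C9, and a methylene bridge. On the other side of that bridge sits the aldehyde carbon C2 with its carbonyl oxygen O5. The product is `N[CH2:9][CH:2](C[C:4](N)=[O:3])[OH:5]`. To get there C9 has to change its partner. The bond C9-C4 breaks and the bond C2-C9 forms. The proton changes its partner too: O3-H3 breaks and O5-H3 forms. On the drawing C4-O3 rises to a double bond and C2-O5 drops to a single bond, so C4 ends up as the carbon of an amide and C2 as the carbon of a secondary alcohol. The reacting atoms form a ring of six at the transition state.

What would one expect from these structures alone? The forecaster reasoned that moving a saturated carbon onto a carbonyl carbon in a neutral molecule is costly, and it expected a high barrier. It thought that the lone pair on O3 and the gain in going to an amide and an alcohol would take something off that cost. The forecaster argued that the heavy-atom reorganisation is what the barrier is about, so the stretching of C9-C4 should come first. In the forecaster's view O5 would accept H3 only once C9 is bonding to C2, so the proton should move afterwards. The forecaster concluded that the transition state would be central and that the path would run in two stages.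

Now along the computed path. Two conventions are needed beforehand: unless something else is named, an energy here is an electronic energy at B3LYP-D3(BJ)/def2-SVP in the gas phase, and a barrier is counted from the minimum at the reactant end of the path, and charges are IAO charges and bond orders are Wiberg bond orders in the IAO basis.

The place to begin is the reactant end of the stretch, with an eye on the distance between C9 and the aldehyde carbon and on where the proton sits: at 3% of the stretch of the path in which the bonds change the electronic energy at B3LYP-D3(BJ)/def2-SVP in the gas phase is 22.4 kcal/mol above the minimum at the reactant end of the path, with C2-C9 at 2.57 Å (bond order 0.02), O5-H3 at 1.80 Å (0.08), C9-C4 at 1.80 Å (0.82), O3-H3 at 0.98 Å (0.78).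

Next comes the top of the path. There the calculation finds a barrier in electronic energy above the minimum at the reactant end of the path at B3LYP-D3(BJ)/def2-SVP in the gas phase that comes to 47.0 kcal/mol, and a single-point energy on the same geometry gives a barrier in electronic energy above the minimum at the reactant end of the path at ωB97M-V/def2-TZVP//B3LYP-D3(BJ)/def2-SVP in the gas phase that comes to 56.1 kcal/mol. On the height of the climb, the blind forecast of 42.0 kcal/mol for the barrier in electronic energy above the minimum at the reactant end of the path at B3LYP-D3(BJ)/def2-SVP in the gas phase was 5.0 kcal/mol too low.

Where on the path does that top lie? The transition state lies at 40% of the stretch of the path in which the bonds change. As to its position, the blind forecast that the transition state would be central does not hold: judged by how far the bond changes have come, the transition state is early.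

Which of the bonds has moved at the top? Among the bonds of the migrating carbon, at the transition state, C9-C4 is further along than C2-C9. For the two bonds to the proton, O3-H3 and O5-H3 are about equally far along at the transition state.

The sequence over the whole path is the next question. C9-C4 reaches half of its change at 30% of the stretch of the path in which the bonds change, while O5-H3 reaches half of its change at 59% of that stretch. The blind forecast that C9-C4 would change before O5-H3 along the path holds: along the path O5-H3 lags behind C9-C4. The old oxygen-hydrogen bond can be asked about in the same way: along the path O3-H3 and O5-H3 change together.

Does that sequence split the path into separate parts? The blind forecast that the path would run in two stages does not hold: the path has a single stage.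

What remains is the product side of the stretch, where the things to look at are the oxygen that holds H3 and the remaining distance from C9 to C2: at 76% of the stretch of the path in which the bonds change the electronic energy at B3LYP-D3(BJ)/def2-SVP in the gas phase is 11.1 kcal/mol above the minimum at the reactant end of the path, with C2-C9 at 1.94 Å (bond order 0.83), O5-H3 at 1.00 Å (0.72), C9-C4 at 2.57 Å (0.01), O3-H3 at 1.60 Å (0.14).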